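`c12n([n:7][c:4](n2)[NH:5][C:6](=[O:8])[CH2:1][CH2:2]c2ccccc2)[C@H](c2ccccc2)C=C(N1)C` From the phenyl ring at the end of the side chain, the walk runs through the methylene carbons C2 and C1 to the carbonyl carbon C6, which carries O8 and is bonded to the amide nitrogen N5. N5 holds H5 and joins C4 of a five-membered ring, where ring nitrogens stand on both sides of C4, and that ring is fused to a six-membered ring bearing a methyl group and a second phenyl group. The moving part is C6-N5, the bond between the carbonyl carbon and the nitrogen on the ring. No bond forms or breaks: this is a turn about the bond from carbon to nitrogen of an N-aryl amide. Around that bond, H5 and C4 are the atoms to follow, with O8 as the reference on the carbonyl side. The coordinates and energies were computed with the neural network potential OrbMol v2.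

The forecaster, given the kind of step, the drawing and a short note on the start, and no number, took the start for the strained arrangement, with H5 beside O8 and C4 tucked against C1, and placed it above the usual form reached at the end, which shortened the climb. A plain secondary amide was judged to need a substantial climb from its preferred form, but here C4, flanked by ring nitrogens, was taken to pull on N5 and weaken the double-bond character of C6-N5. At the saddle the carbonyl plane was pictured standing roughly perpendicular to the nitrogen plane, with N5 somewhat pyramidal and its lone pair, cut off from the carbonyl, still conjugated with the ring, which stabilised the saddle further. The end form was thought to suffer some repulsion between O8 and a ring nitrogen lone pair, which kept the downhill gain modest. Subtracting that gain from the climb out of the preferred form gave the committed barrier. The axis was expected to lengthen toward a single bond once resonance was broken, stopping somewhat short of it as the carbonyl carbon and the ring-bound nitrogen stayed partly polar.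

The scale is gas-phase electronic energy, from the first minimum. The computation returns a 13.8 kcal/mol barrier for the step. One starting conformer stands behind the barrier. For the barrier the forecast came to 14.0 kcal/mol, 0.2 kcal/mol too high. The end minus the start is 0.5 kcal/mol, too little to call one the lower.

The reading of the motion starts from the atoms on N5. H5 and C4 trade places: H5 is on the side of O8 in the form it leaves, C4 in the form it reaches. At the transition state the dihedral angle O8-C6-N5-H5 comes to 68°; it is about 5° in the form it leaves and about 170° in the form it reaches. The dihedral angle O8-C6-N5-C4 moves from about -175° through -58° in the transition structure to about 20°. At the transition state both groups on N5 lean toward O8, one on each face of the carbonyl plane. Next comes the axis itself. C6-N5 is 1.38 Å in the form it leaves, 1.46 Å in the transition structure and 1.38 Å in the form it reaches. For the axis at the saddle point the guess stood at 1.44 Å, 0.02 Å too short. In the form it leaves the sum of the three bond angles at N5 is 360°, at the transition state about 335°, in the form it reaches 354°. Just one of the two ways over the top was computed.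

The neighbours of the axis are C4-N5 on the ring side and C6-C1 on the chain side. A turn about C4-N5 comes with the motion: the twist about C4-N5 (zero when flat) reads about 40° at the saddle, against about 5° in the form it leaves and about 30° in the form it reaches. A turn about C6-C1 comes with the motion: at the saddle point the dihedral angle N5-C6-C1-C2 comes to 170°; it is about 165° in the form it leaves and about 100° in the form it reaches. In the form it leaves C6-C1 is 1.51 Å, at the transition state 1.50 Å, in the form it reaches 1.52 Å. OrbMol v2 aims to copy ωB97M-V with def2-TZVPD.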